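`[CH2:6]=[O+:8][O-:5].c1ccc(S[CH:9]=[CH2:1])cc1`

A phenylthio group and one hydrogen sit on C9 of the alkene, the neighbouring C1 is a methylene end with two hydrogens, and C6 of the partner is also a methylene end, bonded to O8, which in turn carries the terminal oxygen O5: `[CH2:6]=[O+:8][O-:5].c1ccc(S[CH:9]=[CH2:1])cc1>>c1ccc(S[C@H:9]2[CH2:6][O:8][O:5][CH2:1]2)cc1`. The step drawn here, read from left to right, is a 1,3-dipolar cycloaddition of a carbonyl oxide to an alkene. On the left stand two molecules. The carbonyl oxide `[CH2:6]=[O+:8][O-:5]` is a three-atom chain with a positive formal charge on its middle atom O8 and a negative formal charge on O5. Phenyl vinyl sulfide `[CH2:1]=[CH:9]Sc1ccccc1` has its sulfur bonded to a benzene ring and to the double-bonded carbon C9. On the right stands one molecule, `c1ccc(S[CH:9]2[CH2:6][O:8][O:5][CH2:1]2)cc1`, a saturated five-membered ring of three carbons and two adjacent oxygens, whose carbon bonded to neither oxygen bears the sulfur. Two bonds are new on the product side: C6-C9 links the methylene carbon of the dipole to the sulfur-bearing alkene carbon, and O5-C1 links the terminal oxygen to the methylene end of the alkene. C6-O8 drops to a single bond, and C9-C1 drops to a single bond. The product carries no formal charge on O8 or O5.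

One set of geometries, optimised at B3LYP-D3(BJ)/def2-SVP, serves both levels; electronic energies in the gas phase are used throughout; reaction energies are differences between the separate, relaxed molecules of the two sides. At B3LYP/def2-SVP this step's reaction energy is -60.1 kcal/mol; at B3LYP-D3(BJ)/def2-SVP it is -65.3 kcal/mol, a shift of -5.2 kcal/mol. For this class (241 counted steps), the shift has its median at -5.2 kcal/mol; -6.5 kcal/mol to -4.5 kcal/mol holds eight of ten; this step, one of those counted, lies inside that span. As to a further step of the class, the reaction energy at B3LYP-D3(BJ)/def2-SVP is estimated as the one at B3LYP/def2-SVP less 5.2 kcal/mol, give or take 1.3 kcal/mol, as far as that span reaches from the median; it is the shift's spread that the margin measures: how near either level comes to the true value is another matter. Worked on this step, -60.1 kcal/mol less 5.2 kcal/mol makes -65.3 kcal/mol: the value at B3LYP-D3(BJ)/def2-SVP, to the tenth.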